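The forecaster thought of the substituents as soon as it saw the two ketenes. As drawn, from left to right, this step is a [2+2] cycloaddition of two ketenes to a 4-alkylidene beta-lactone (the diketene type). Partner A is `CO[CH:9]=[C:7]=O`, which bears C7 and C9, and partner B is `[O:6]=[C:1]=CBr`, which bears C1 and O6. Partner A carries a methoxy group on C9, and C9 is doubly bonded to C7, which keeps its own oxygen. Partner B carries a bromine on the carbon doubly bonded to C1, and C1 is doubly bonded to O6. Two bonds form, C9-C1 and C7-O6. C9-C7 drops to a single bond, and C1-O6 drops to a single bond. The product holds a four-membered ring with an exocyclic carbon-carbon double bond that bears the bromine.

The forecaster reasoned, mistakenly, that the methoxy group would push electron density onto C9, much as in an enol ether, where the density in fact goes to the far carbon of the double bond. It reasoned from that premise that C9 would be the nucleophilic end of partner A, though C9 owes that role to the ketene's own oxygen, not to the methoxy group. The forecaster argued that the bromine would leave C1 even more electron-poor. The approach of C9 to C1 should be the natural opening event, and the forecaster expected that bond to be well formed at the transition state. O6 was thought to be only weakly nucleophilic. The closure onto C7 should therefore come once charge had begun to build, and C7-O6 should stay considerably longer than C9-C1 at the transition state. The forecaster expected the push-pull pairing of the two ketenes to ease the climb from the complex of the two partners. The forecaster concluded that one bond well formed and the other far from formed would place the transition state midway along the path. The forecaster judged such a transition state to be central.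

The forming bonds are the place to begin. The calculation finds C9-C1 at 1.93 Å at the transition state, beside C9-C1 at 1.53 Å at the product end of the path. The blind forecast of 2.05 Å for C9-C1 at the transition state is 0.12 Å longer than the calculated value and counts as a hit. For the carbon-oxygen bond the optimised geometry has C7-O6 at 2.46 Å, beside C7-O6 at 1.40 Å at the product end of the path. The blind forecast of 2.45 Å for C7-O6 at the transition state is 0.01 Å shorter than the calculated value and counts as a hit.

The bond orders are of Wiberg's kind, in the IAO basis and the charges are IAO charges, at B3LYP-D3(BJ)/def2-SVP. The forming bonds show a bond order of 0.41 for C9-C1 at the transition state and a bond order of 0.11 for C7-O6. The bonds drawn double in the partners show a bond order of 1.27 for C9-C7 and a bond order of 1.66 for C1-O6. C9-C1 has made 43% of its change in bond order, and C7-O6 has made 11% of its change in bond order. The two forming bonds have made 27% of their change in bond order on average. The blind forecast that the transition state would be central does not hold: this is an early transition state.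

The frontier orbitals of the two partners come next: the gap from the HOMO of partner B to the LUMO of partner A at B3LYP-D3(BJ)/def2-SVP, 4.8 eV, is larger than the gap from the HOMO of partner A to the LUMO of partner B at B3LYP-D3(BJ)/def2-SVP, 3.4 eV. The energies of the step remain. Unless something else is named, an energy here is an electronic energy with zero-point energy at ωB97M-V/def2-TZVP on geometries from B3LYP-D3(BJ)/def2-SVP in the gas phase, and a barrier is counted from the complex of the two partners. Over the whole path the calculation gives a reaction energy of -34.9 kcal/mol in electronic energy with zero-point energy between the minima at the two ends of the path at ωB97M-V/def2-TZVP//B3LYP-D3(BJ)/def2-SVP in the gas phase. Deforming the partners for the transition state has its own price: the electronic distortion energy of partner B at B3LYP-D3(BJ)/def2-SVP in the gas phase, 14.3 kcal/mol, is larger than that of partner A, 10.5 kcal/mol. On the geometries optimised at B3LYP-D3(BJ)/def2-SVP, the saddle point's and those of the minima on both sides, the barrier in electronic energy with zero-point energy above the complex of the two partners in the gas phase comes to 13.4 kcal/mol at B3LYP-D3(BJ)/def2-SVP, 12.9 kcal/mol at B3LYP-D3(BJ)/def2-TZVP, 12.6 kcal/mol at M06-2X/6-31G(d), 10.1 kcal/mol at PBE0-D3(BJ)/def2-TZVP and 13.5 kcal/mol at ωB97M-V/def2-TZVP. The blind forecast of 18.0 kcal/mol for the barrier in electronic energy with zero-point energy above the complex of the two partners at ωB97M-V/def2-TZVP//B3LYP-D3(BJ)/def2-SVP in the gas phase lies 4.5 kcal/mol over the calculated value.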